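Start with what sits on the reacting atoms. In `Cl[C:8]#[N+:6][O-:9]` the carbon C8 carries a chlorine and is joined to N6, which bears a formal positive charge, and N6 is joined to O9, which bears the negative one. In `O=C(Oc1ccccc1)[CH:7]=[CH2:5]` the alkene carbon C7 carries the phenyl ester group, while C5 is a plain methylene end. The product is `O=C(Oc1ccccc1)[C@H:7]1[C:8](Cl)=[N:6][O:9][CH2:5]1`. C8-C7 forms and O9-C5 forms. Nothing is marked as breaking. The reacting atoms C8, N6, O9, C5 and C7 make a ring of five atoms at the transition state, and the ester carbonyl group is s-cis to the reacting C7-C5 double bond.

What would one say without numbers? The forecaster reasoned that the ester group lowers the empty orbital of the alkene and puts the larger coefficient on the methylene end. It reasoned that the oxygen end of the dipole would therefore go there, and that the chlorine should narrow the orbital gap further. On the reaction energy, the forecaster argued that trading two pi bonds for two sigma bonds should release a lot of energy.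

Convention for my notes: barriers are counted from the separated molecules; unless something else is named they are given in electronic energy, in the gas phase, at ωB97M-V/def2-TZVP//B3LYP-D3(BJ)/def2-SVP. For the saddle point the calculation gives a 5.9 kcal/mol barrier in electronic energy above the separated molecules at ωB97M-V/def2-TZVP//B3LYP-D3(BJ)/def2-SVP in the gas phase. The blind forecast of 12.0 kcal/mol for the barrier in electronic energy above the separated molecules at ωB97M-V/def2-TZVP//B3LYP-D3(BJ)/def2-SVP in the gas phase came out 6.1 kcal/mol too high. The two sides of the equation are separated by a -58.1 kcal/mol reaction energy in electronic energy between the separate, relaxed molecules of the two sides at ωB97M-V/def2-TZVP//B3LYP-D3(BJ)/def2-SVP in the gas phase. As for that quantity, the blind forecast of -40.0 kcal/mol for the reaction energy in electronic energy between the separate, relaxed molecules of the two sides at ωB97M-V/def2-TZVP//B3LYP-D3(BJ)/def2-SVP in the gas phase came out 18.1 kcal/mol too high.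

Now the kind of energy, one at a time. With the vibrational ground level included, going from electronic energy to electronic energy with zero-point energy at B3LYP-D3(BJ)/def2-SVP in the gas phase moves the barrier, counted from the separated molecules, by 0.9 kcal/mol, which counts as about the same. Next, going from electronic energy to enthalpy at B3LYP-D3(BJ)/def2-SVP in the gas phase moves the barrier, counted from the separated molecules, by 0.1 kcal/mol, which counts as about the same. The free energy is the step to watch: going from electronic energy to free energy (harmonic, 1 atm) at B3LYP-D3(BJ)/def2-SVP in the gas phase raises the barrier, counted from the separated molecules, by 14.7 kcal/mol. Note to self on the Grimme treatment: each vibration's entropy is placed between that of a harmonic oscillator and that of a free rotor, the softer the vibration the closer to the rotor, while zero-point energy and enthalpy stay harmonic. With it, the same saddle point has a 20.0 kcal/mol barrier in free energy (low modes after Grimme, 1 atm) above the separated molecules at ωB97M-V/def2-TZVP//B3LYP-D3(BJ)/def2-SVP in the gas phase. Changing the standard state of the harmonic value leaves an 18.7 kcal/mol barrier in free energy (harmonic, 1 M) above the separated molecules at ωB97M-V/def2-TZVP//B3LYP-D3(BJ)/def2-SVP in the gas phase.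

Last, the zero of the count. The two partners form a complex on the way in, and from it the calculation finds a 12.6 kcal/mol barrier in electronic energy above the complex of the two partners at ωB97M-V/def2-TZVP//B3LYP-D3(BJ)/def2-SVP in the gas phase. At the level of the geometry, counted from the complex of the two partners the barrier in electronic energy at B3LYP-D3(BJ)/def2-SVP in the gas phase is 7.7 kcal/mol higher than counted from the separated molecules. One caution: in a basis of this size each partner borrows the other's basis functions once the two are close, which lowers the complex and the transition state by a few kcal/mol against the separated molecules (basis-set superposition).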